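`FC(F)(F)c1ccc([N:1]=[N+:3]=[N-:5])cc1.CC[C:2]#[C:6]C`

The ring of atoms in which the bonds change has five members at the saddle point, N1, N3, N5, C6 and C2, and it belongs to this reaction: `FC(F)(F)c1ccc([N:1]=[N+:3]=[N-:5])cc1.CC[C:2]#[C:6]C>>CC[c:2]1[n:1](-c2ccc(C(F)(F)F)cc2)[n:3][n:5][c:6]1C`. The step drawn here, read from left to right, is a 1,3-dipolar cycloaddition of an azide to an alkyne. The azide is `[N-:5]=[N+:3]=[N:1]c1ccc(C(F)(F)F)cc1`, a benzene ring with two groups on opposite carbons: the azide chain on one and the trifluoromethyl group on the other. The chain has three nitrogens in a row. N1 is the nitrogen bonded to the benzene ring, N3 stands in the middle and carries the formal plus charge, and N5 is the open end and carries the formal minus charge. As drawn, N1-N3 and N3-N5 are both double bonds, and N5 has no partner but N3. The alkyne is `C[C:6]#[C:2]CC`, a chain of five carbons with its triple bond between C2 and C6. C2 bears an ethyl group and C6 bears a methyl group, and neither alkyne carbon bears a hydrogen. The two molecules start with no bond between them, and the reaction joins the two ends of the azide chain to the two carbons of the triple bond. Two bonds form: N1-C2 joins the aryl-bearing nitrogen to the ethyl-bearing carbon, and N5-C6 joins the end nitrogen to the methyl-bearing carbon. No bond breaks, and every atom of both molecules stays in the product. The three remaining links, N1-N3, N3-N5 and C2-C6, stay as bonds between the same atoms and are ring bonds in the product. The product has a new ring of three nitrogens and two carbons, in which N1 bears the aryl group, C2 the ethyl group and C6 the methyl group, and the formal charges of the azide are gone. Counted from the separated molecules; in this class two molecules meet at the saddle point; all at B3LYP-D3(BJ)/def2-SVP, geometries and harmonic frequencies too, as ideal gases at 298.15 K and 1 atm each. From electronic to Gibbs free energy a barrier adds three changes: zero-point energy, thermal enthalpy, and entropy times minus the temperature. This reaction's barrier: 14.4 kcal/mol in electronic energy, 28.1 kcal/mol in free energy; the correction is +13.7 kcal/mol. The entropy term alone comes to +13.3 kcal/mol: at the saddle point two molecules move as one unit, and free motion has turned into vibration. 132 reactions counted for the class: a median correction of +12.4 kcal/mol, four in five between +11.5 kcal/mol and +14.1 kcal/mol; here it lies inside that range. A margin of 1.7 kcal/mol around the electronic barrier plus 12.4 kcal/mol took in at least four in five of these reactions: keep it for a further reaction. For this reaction the sum is 26.8 kcal/mol, the computed barrier 28.1 kcal/mol: a gap of 1.3 kcal/mol, inside the margin.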